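`C[C:8]#[N+:7][O-:9].N#CC[N:1]=[CH2:2]`

C8-N1 and O9-C2 are the two bonds to make in `C[C:8]#[N+:7][O-:9].N#CC[N:1]=[CH2:2]>>C[C:8]1=[N:7][O:9][CH2:2][N:1]1CC#N`. As drawn, from left to right, this step is a 1,3-dipolar cycloaddition of a nitrile oxide to an imine.

The first molecule is the nitrile oxide. Its chain runs from a methyl group through C8 to N7 and on to O9. C8 carries that methyl group and is joined to N7 by a triple bond. N7 bears a formal positive charge and O9 a formal negative charge, and the two are joined by a single bond as drawn. The dipole therefore has a carbon at one end, an oxygen at the other and a nitrogen in the middle.

The second molecule is the imine. N1 and C2 are joined by a double bond. C2 is a methylene end, with two hydrogens and nothing else on it. N1 carries a cyanomethyl group, a methylene joined to a cyano group, and that cyano group is drawn the same on both sides of the arrow.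

The labels give the pairing: C8, the carbon end of the nitrile oxide, takes N1, the nitrogen of the imine, and O9, the oxygen end, takes C2, the methylene carbon. As drawn, C8-N7 goes from a triple bond to a double bond, and N1-C2 drops to a single bond. N7-O9 is drawn single on both sides. All atoms of both molecules end up in the one product. At the saddle point the reacting atoms form a ring of five atoms.

What is new in the product is a five-membered ring closed by C8-N1 and O9-C2, with the methyl group on C8, the cyanomethyl group on N1, two hydrogens on C2 and no formal charges left.

Counted from the separated molecules; in this class two molecules meet at the saddle point; all at B3LYP-D3(BJ)/def2-SVP in the gas phase, the geometries and harmonic frequencies too. Added here is the change in zero-point energy, the energy that a molecule's vibrations keep even at absolute zero. The barrier goes from 5.8 kcal/mol in electronic energy to 7.0 kcal/mol with zero-point energy: by +1.2 kcal/mol. In the 57 reactions counted for this class the median correction is +0.8 kcal/mol, four in five from +0.5 kcal/mol to +1.4 kcal/mol. A margin of 0.6 kcal/mol around the electronic barrier plus 0.8 kcal/mol took in at least four in five of these reactions: keep it for a further reaction. 5.8 kcal/mol plus 0.8 kcal/mol makes 6.6 kcal/mol; computed: 7.0 kcal/mol; the gap, 0.4 kcal/mol, lies inside the margin.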